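Two bonds have to be made in `C/[N:2]=[N+:5](\C)[N-:7]c1ccccc1F.C[C:9]#[CH:4]>>C[N:2]1[N:5](C)[N:7](c2ccccc2F)[C:9](C)=[CH:4]1`: N2-C4 and N7-C9, each joining a nitrogen of one molecule to a carbon of the other, and no bond is lost outright. The step drawn here, read from left to right, is a 1,3-dipolar cycloaddition of an azimine to an alkyne.

The azimine `C/[N:2]=[N+:5](\C)[N-:7]c1ccccc1F` is an open chain of three nitrogen atoms, N2, N5 and N7. N2 carries a methyl group and is doubly bonded to N5. N5, in the middle of the chain, carries a second methyl group and the formal positive charge, and a single bond joins it to N7. N7 carries the formal negative charge and a phenyl ring, which has a fluorine on the ring carbon next to the one bonded to N7. The alkyne `[CH:4]#[C:9]C` is propyne: C4 is its terminal carbon and carries hydrogen, C9 carries a methyl group, and a triple bond joins the two.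

The two ends of the chain meet the two alkyne carbons: N2 bonds to the hydrogen-bearing C4, and N7 to the methyl-bearing C9. At the saddle point the reacting atoms N2, N5, N7, C9 and C4 form a ring of five atoms. N2-N5 drops to a single bond, and C4-C9 drops to a double bond. The methyl groups and the fluorophenyl ring take no part in these bond changes. The product `C[C:9]1=[CH:4][N:2](C)[N:5](C)[N:7]1c1ccccc1F` is a neutral five-membered ring of three nitrogens and two carbons, and the one double bond of that ring is C4-C9. N2 now bears C4 beside its methyl group and N5, N7 bears C9 beside its aryl ring and N5, and the formal charges on N5 and N7 are gone.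

Gas phase, electronic energies, barriers from the separated molecules; the geometries come from B3LYP-D3(BJ)/def2-SVP. 18.1 kcal/mol at M06-2X/def2-TZVP, 17.0 kcal/mol at ωB97M-V/def2-TZVP: this step's barrier moves by -1.1 kcal/mol between the two. In its class, 279 steps computed alike, the same change comes to -0.9 kcal/mol in the median and to between -1.7 kcal/mol and -0.3 kcal/mol in eight of ten: this step lies inside that span. The barrier at M06-2X/def2-TZVP with the class's median added came within 0.8 kcal/mol of the barrier at ωB97M-V/def2-TZVP in eight of ten or more of these steps: allow for as much on a next step of the class. On this step itself 18.1 kcal/mol with the median added gives 17.2 kcal/mol, 0.2 kcal/mol from the 17.0 kcal/mol at ωB97M-V/def2-TZVP: within that allowance; taken as it is, the barrier at M06-2X/def2-TZVP misses that at ωB97M-V/def2-TZVP by 1.1 kcal/mol; this step is one of the 279 steps counted.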